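Which bonds have to be made and which broken between the labelled atoms of `Clc1ccc(/[N:4]=[CH:3]/[CH:1]=[N+:5]=[N-:6])cc1>>Clc1ccc(-[n:4]2[n:6][n:5][cH:1][cH:3]2)cc1`? The step drawn here, read from left to right, is a ring closure of an alpha-diazoimine to a 1,2,3-triazole. The left side is an open chain of five heavy atoms, N4, C3, C1, N5 and N6, with a para-chlorophenyl group on the imine nitrogen N4 and the diazo group at the other end of the chain. The right side is again a single molecule: a five-membered ring of three nitrogens and two carbons, which carries the same para-chlorophenyl group on one of its nitrogens. One new bond stands on the product side: N4-N6 forms, between the imine nitrogen and the terminal nitrogen of the diazo group, and it closes the ring. No bond breaks as drawn. In the drawn ring, N4-C3 drops to a single bond, and so does C1-N5. C3-C1 rises to a double bond. The chain is drawn with formal charges, a positive one on N5 and a negative one on N6, and the ring is drawn with none. N4 bears the aryl group on both sides and gains N6 as its third neighbour. C1 and C3 each bear one hydrogen in both structures. Each reaction energy is the difference between the reactant and the product, each at its lowest located minimum: what the product side has, less what the reactant side has; the level is B3LYP-D3(BJ)/def2-SVP in the gas phase, for geometries and harmonic frequencies too; in this class one molecule becomes another. The correction of this step is +2.3 kcal/mol: its reaction energy is -17.7 kcal/mol in electronic energy and -15.4 kcal/mol with zero-point energy. With the count of molecules unchanged no vibration is won from free motion or lost to it; each vibration holds zero-point energy even at absolute zero, and the correction comes from how stiff the vibrations are on either side. Class aside, over 14,077 computed steps in which one molecule becomes another, none larger than 26 non-hydrogen atoms, the median correction is 0.0 kcal/mol, four in five from -0.9 kcal/mol to +1.8 kcal/mol; for a step whose class is not counted, that gives: the electronic reaction energy as it stands, margin 1.8 kcal/mol. Among 92 counted steps of this class the median correction is +2.1 kcal/mol; +1.8 kcal/mol to +2.5 kcal/mol holds four in five; this step's own correction lies inside that range. On a further step of the class the estimate of the reaction energy with zero-point energy is its electronic reaction energy plus 2.1 kcal/mol, give or take 0.4 kcal/mol, that range's farthest reach from its median; neither margin says how accurate a reaction energy is at this level: each measures the spread of the correction. This step by the coarser rule: -17.7 kcal/mol unchanged, against -15.4 kcal/mol from the calculation, a gap of 2.3 kcal/mol, outside that rule's margin of 1.8 kcal/mol. Worked with the class's median, -17.7 kcal/mol plus 2.1 kcal/mol comes to -15.6 kcal/mol, 0.2 kcal/mol from the computed -15.4 kcal/mol, inside the class's margin of 0.4 kcal/mol; here the class's rule comes nearer.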